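Start with the bonds that have to be made, and read them off this reaction: `CC[N:5]=[N+:9]=[N-:1].CN(C)[C:2]#[C:3]C>>CC[n:5]1[n:9][n:1][c:3](C)[c:2]1N(C)C`. Two bonds form, N5-C2 and N1-C3. And which have to be broken? As drawn, none: N5, N9 and N1 stay linked in a chain, and C2 stays bonded to C3. Look at what each atom carries. N5 holds the ethyl group, C2 holds the dimethylamino group and C3 holds the methyl group. The product is a five-membered ring. Walk round it and you pass N5, N9, N1, C3 and C2, then arrive at N5 again.

The step drawn here, read from left to right, is a 1,3-dipolar cycloaddition of an azide to an alkyne.

Now you have two open questions. How high is the barrier to closing this ring? And how far does that number differ from one level to another? Keep in mind how the structures were obtained. The saddle point and the minima on both sides were optimised at B3LYP-D3(BJ)/def2-SVP, and every other level you meet in this case is a single point on those structures. The level is B3LYP-D3(BJ)/def2-SVP in the gas phase, the energies are given in electronic energy and a barrier is counted from the complex of the two partners, unless something else is named.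

Let us take the shifts before the barriers themselves. What happens when you take the dispersion term away from the geometry's own level? At B3LYP-D3(BJ)/def2-SVP, in electronic energy, the D3(BJ) dispersion term moves the barrier, counted from the complex of the two partners, by 0.0 kcal/mol: the two values count as about the same. Now change the name of the level: what does PBE0-D3(BJ)/def2-SVP do? From B3LYP-D3(BJ)/def2-SVP to PBE0-D3(BJ)/def2-SVP//B3LYP-D3(BJ)/def2-SVP the barrier, counted from the complex of the two partners, moves by 0.0 kcal/mol: the two values count as about the same; both barriers are in electronic energy in the gas phase. Keep that name and change the basis set: what about PBE0-D3(BJ)/def2-TZVP? From B3LYP-D3(BJ)/def2-SVP to PBE0-D3(BJ)/def2-TZVP//B3LYP-D3(BJ)/def2-SVP the barrier, counted from the complex of the two partners, rises by 1.1 kcal/mol; both barriers are in electronic energy in the gas phase. One level remains, ωB97X-D/def2-SVP, on the basis set you started with. From B3LYP-D3(BJ)/def2-SVP to ωB97X-D/def2-SVP//B3LYP-D3(BJ)/def2-SVP the barrier, counted from the complex of the two partners, rises by 4.6 kcal/mol; both barriers are in electronic energy in the gas phase.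

You have the shifts, so what are the barriers themselves? Take them in the same order, and you can check each one against its shift: level after level on the same structures (the saddle point and the minima on both sides, from B3LYP-D3(BJ)/def2-SVP), the barrier in electronic energy above the complex of the two partners in the gas phase reads 15.9 kcal/mol at B3LYP-D3(BJ)/def2-SVP, 15.9 kcal/mol at B3LYP/def2-SVP, 15.9 kcal/mol at PBE0-D3(BJ)/def2-SVP, 17.0 kcal/mol at PBE0-D3(BJ)/def2-TZVP and 20.5 kcal/mol at ωB97X-D/def2-SVP.

Now turn to the other end of the path, where the ring stands finished. How much energy separates it from the complex? Go through the same list once again. The calculation opens with a reaction energy of -66.2 kcal/mol in electronic energy between the minima at the two ends of the path at B3LYP-D3(BJ)/def2-SVP in the gas phase. Next comes a reaction energy of -64.4 kcal/mol in electronic energy between the minima at the two ends of the path at B3LYP/def2-SVP//B3LYP-D3(BJ)/def2-SVP in the gas phase. The list continues with a reaction energy of -75.6 kcal/mol in electronic energy between the minima at the two ends of the path at PBE0-D3(BJ)/def2-SVP//B3LYP-D3(BJ)/def2-SVP in the gas phase. After that you read a reaction energy of -70.7 kcal/mol in electronic energy between the minima at the two ends of the path at PBE0-D3(BJ)/def2-TZVP//B3LYP-D3(BJ)/def2-SVP in the gas phase. The list closes with a reaction energy of -74.5 kcal/mol in electronic energy between the minima at the two ends of the path at ωB97X-D/def2-SVP//B3LYP-D3(BJ)/def2-SVP in the gas phase.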